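Question: for the rearrangement `C[CH:6]1C([C:3](N)=[O:1])[CH:4]1[NH2:8]>>[H]/[N:8]=[CH:4]/C1[C:3](N)([OH:1])[CH:6]1C`, how high is the barrier, what does the transition state look like, and how did a forecast made from the structures alone compare with the calculation?

The forecaster could see the two structures, the list of bonds that change, the level and the medium; it could see no number of the calculation. The reactant `C[CH:6]1[CH:4]([NH2:8])C1[C:3](N)=[O:1]` is a cyclopropane that carries a methyl group on C6, an amino group on C4 and a primary amide group on the third ring carbon. In the drawn step the ring bond C4-C6 breaks and the bond C6-C3 forms, so one three-membered ring opens and another closes. H8 changes places in the same step: N8-H8 breaks and O1-H8 forms. C4-N8 rises to a double bond, and C3-O1 drops to a single bond. The product `[H]/[N:8]=[CH:4]/C1[CH:6](C)[C:3]1(N)[OH:1]` is a cyclopropane with an amino and a hydroxyl group on C3 and an imine side chain. The reacting atoms form a ring of six.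

The forecaster reasoned that the nitrogen lone pair could push into the breaking ring bond as the hydrogen leaves. It thought that the carbonyl oxygen should be basic enough to take up the proton. The forecaster judged the step to be uphill overall, since a carbonyl group would be traded for an imine and a carbon-oxygen single bond. From an uphill step with heavy reorganisation of sigma bonds it expected a transition state that resembles the product. The old ring bond should then be stretched past bonding, and the new bond from oxygen to hydrogen should be close to its final length but still somewhat long. The barrier was expected to lie above the cost of simple proton transfers.

Now the calculation, geometry first. The saddle point shows lengths of 2.30 Å for C6-C3 and 1.06 Å for O1-H8 and 2.33 Å for C4-C6 and 1.53 Å for N8-H8 at the transition state. For reference, the calculation gives C4-C6 measuring 1.51 Å at the reactant end of the path and O1-H8 measuring 0.99 Å at the product end of the path. On the bookkeeping of the electrons, charges are IAO charges and bond orders are Wiberg bond orders in the IAO basis, at B3LYP-D3(BJ)/def2-SVP. By that count C4-C6 stands at 78% of its change in bond order at the transition state, and O1-H8 stands at 78% of its change in bond order. The ring closure is a separate matter: C6-C3 stands at 31% of its change in bond order. As for the sequence, along the path C6-C3 lags behind N8-H8, and along the path the bonds change in one stage.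

For the energies, what follows is electronic energy at M06-2X/def2-TZVP on geometries from B3LYP-D3(BJ)/def2-SVP in the gas phase wherever nothing else is named, with each barrier counted from the minimum at the reactant end of the path. The calculation gives a 62.4 kcal/mol barrier in electronic energy above the minimum at the reactant end of the path at M06-2X/def2-TZVP//B3LYP-D3(BJ)/def2-SVP in the gas phase. Across the whole step it gives a reaction energy of 20.7 kcal/mol in electronic energy between the minima at the two ends of the path at M06-2X/def2-TZVP//B3LYP-D3(BJ)/def2-SVP in the gas phase.

The verdicts follow item by item. On the position of the saddle point: the blind forecast that the transition state would be late holds: the saddle point is late. On the bond from oxygen to hydrogen: the blind forecast of 1.20 Å for O1-H8 at the transition state came out 0.14 Å too long, which counts as a hit. On the opening ring bond: the forecast of 2.15 Å for C4-C6 came out 0.18 Å too short. On the height of the climb: the blind forecast of 45.0 kcal/mol for the barrier in electronic energy above the minimum at the reactant end of the path at M06-2X/def2-TZVP//B3LYP-D3(BJ)/def2-SVP in the gas phase came out 17.4 kcal/mol too low.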